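A: In `C[Se@@:1](=[O:4])[C:3](C)(CCC(=O)C(F)(F)F)[CH3:7]>>C[Se:1][OH:4].C[C:3](CCC(=O)C(F)(F)F)=[CH2:7]`, Se1 carries a methyl group and O4 and is bound to C3. C3 also carries a methyl group, the methyl carbon C7 and a chain that ends in the trifluoromethyl ketone.

B: And H7?

A: H7 sits on C7. H7-O4 forms, H7-C7 breaks, C3-Se1 breaks, and C7-C3 rises to a double bond.

A: As drawn, from left to right, this step is a selenoxide syn elimination.

B: What would one expect from those structures alone?

A: The forecaster reasoned that a tertiary carbon-selenium bond would be long and weak. It expected the alkyl groups on C3 to stabilize positive character there. It expected only a mild inductive pull from the trifluoromethyl ketone. The forecaster judged O4 to be strongly basic. From these points one would expect a low barrier.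

B: And the overall energy?

A: The forecaster reasoned that a weak carbon-selenium bond and a carbon-hydrogen bond would be traded for a strong oxygen-hydrogen bond and a carbon-carbon pi bond. It expected the selenium-oxygen double bond to become single. It expected a moderately downhill step.

B: How high is the barrier, then?

A: Energies are given in electronic energy at ωB97M-V/def2-TZVP//B3LYP-D3(BJ)/def2-SVP in the gas phase and a barrier is counted from the reactant at its lowest located minimum, unless something else is named. The step faces a 27.8 kcal/mol barrier above the reactant at its lowest located minimum, in electronic energy at ωB97M-V/def2-TZVP//B3LYP-D3(BJ)/def2-SVP in the gas phase. The blind forecast of 16.0 kcal/mol for the barrier in electronic energy above the reactant at its lowest located minimum at ωB97M-V/def2-TZVP//B3LYP-D3(BJ)/def2-SVP in the gas phase lies 11.8 kcal/mol under the calculated value.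

B: What do other levels give on the same structures?

A: Level after level on the same structures (the saddle point and the minima on both sides, from B3LYP-D3(BJ)/def2-SVP), the barrier in electronic energy above the reactant at its lowest located minimum in the gas phase reads 19.2 kcal/mol at B3LYP-D3(BJ)/def2-SVP, 22.6 kcal/mol at B3LYP/6-31G(d), 25.4 kcal/mol at M06-2X/6-31G(d) and 27.8 kcal/mol at ωB97M-V/def2-TZVP.

B: And the shift from the level of the geometries?

A: Set against B3LYP-D3(BJ)/def2-SVP, B3LYP/6-31G(d)//B3LYP-D3(BJ)/def2-SVP raises the barrier, counted from the reactant at its lowest located minimum, by 3.4 kcal/mol; both barriers are in electronic energy in the gas phase. Set against B3LYP-D3(BJ)/def2-SVP, M06-2X/6-31G(d)//B3LYP-D3(BJ)/def2-SVP raises the barrier, counted from the reactant at its lowest located minimum, by 6.2 kcal/mol; both barriers are in electronic energy in the gas phase.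

B: What does a continuum medium add?

A: The barrier, counted from the reactant at its lowest located minimum, rises by 2.4 kcal/mol on the way from the gas phase into a conductor-like polarizable continuum model of acetonitrile, at B3LYP-D3(BJ)/def2-SVP, in electronic energy, and the barrier, counted from the reactant at its lowest located minimum, rises by 2.3 kcal/mol on the way from the gas phase into the SMD (solvation model based on density) continuum model of acetonitrile, at B3LYP-D3(BJ)/def2-SVP, in electronic energy. The barrier, counted from the reactant at its lowest located minimum, rises by 1.4 kcal/mol on the way from the gas phase into a conductor-like polarizable continuum model of toluene, at B3LYP-D3(BJ)/def2-SVP, in electronic energy, and the barrier, counted from the reactant at its lowest located minimum, rises by 1.2 kcal/mol on the way from the gas phase into the SMD (solvation model based on density) continuum model of toluene, at B3LYP-D3(BJ)/def2-SVP, in electronic energy.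

B: Where does the step lead?

A: The calculation finds a reaction energy that comes to -3.9 kcal/mol between the minima at the two ends of the path, in electronic energy at ωB97M-V/def2-TZVP//B3LYP-D3(BJ)/def2-SVP in the gas phase. The path also shows a reaction energy that comes to -5.4 kcal/mol between the minima at the two ends of the path, in electronic energy at B3LYP-D3(BJ)/def2-SVP in the gas phase. The two sides have a reaction energy that comes to 3.0 kcal/mol between the separate, relaxed molecules of the two sides, in electronic energy at ωB97M-V/def2-TZVP//B3LYP-D3(BJ)/def2-SVP in the gas phase. The blind forecast of -8.0 kcal/mol for the reaction energy in electronic energy between the separate, relaxed molecules of the two sides at ωB97M-V/def2-TZVP//B3LYP-D3(BJ)/def2-SVP in the gas phase lies 11.0 kcal/mol under the calculated value.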